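The ring of atoms in which the bonds change takes in three atoms of one partner and two of the other, and the labels in the reaction as drawn pick them out: `CC(C)/[CH:6]=[S+:7]/[O-:5].O=[N+]([O-])c1cccc([C:1]#[CH:4])c1>>CC(C)[C@H:6]1[S:7][O:5][C:1](c2cccc([N+](=O)[O-])c2)=[CH:4]1`. The step drawn here, read from left to right, is a 1,3-dipolar cycloaddition of a sulfine (a thiocarbonyl oxide) to an alkyne.

The sulfine `CC(C)/[CH:6]=[S+:7]/[O-:5]` supplies the chain C6, S7, O5. C6 is a carbon that bears one hydrogen and an isopropyl group, and it is drawn with a double bond to S7. S7 bears a formal positive charge and O5 a formal negative charge, and a single bond joins the two. O5 is the end of the chain and carries nothing else.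

The alkyne `[CH:4]#[C:1]c1cccc([N+](=O)[O-])c1` supplies C1 and C4, joined by a triple bond. C4 is the open end of the alkyne and bears one hydrogen. C1 bears a benzene ring, and on that ring a nitro group stands meta to the alkyne. The nitro group is therefore on the aryl group attached to C1, and it is not on a reacting atom.

Two bonds form, both of them between the partners. C6-C4 forms, and it joins the carbon with the isopropyl group to the open end of the alkyne. O5-C1 forms, and it joins the oxygen of the sulfine to the carbon with the aryl group. C6-S7 drops to a single bond. C4-C1 drops to a double bond. S7-O5 is drawn as a single bond on both sides of the arrow.

The product `CC(C)[C@@H:6]1[CH:4]=[C:1](c2cccc([N+](=O)[O-])c2)[O:5][S:7]1` carries every atom of both partners, and its ring runs C6, S7, O5, C1, C4 and back to C6. As drawn, it has formal charges on neither S7 nor O5. C6 now bears four different neighbours: its hydrogen, the isopropyl group, S7 and C4, and the product is drawn with one configuration there. C4 keeps its hydrogen, and C1 keeps its aryl group. At the saddle point the reacting atoms form a ring of five atoms.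

A bond's progress is the share made of its change in Wiberg bond order from end to end of the path; the energies, electronic, in the gas phase, at B3LYP-D3(BJ)/def2-SVP, count from the complex of the two partners. 19.9 kcal/mol is the barrier, -57.3 kcal/mol the reaction energy. The saddle point in numbers: C6-C4 2.07 Å (bond order 0.42) and O5-C1 2.48 Å (bond order 0.18). At the saddle point the two forming bonds have come 29% of their way on the mean; its class, 405 steps computed alike, has a median of 30%, with eight of ten from 28% to 31%: this step lies at the lower edge of that span, within a point of its end. These steps split at their median reaction energy, -57.5 kcal/mol: the more downhill half has its saddle points at a median of 29%, the other half at 30%: within a point of each other: in this class the two halves do not part; this step is of the less downhill half. Three classes, computed alike and ordered by their median reaction energies, each with that median and, behind it, the median of how far the bonds have come at its saddle points: this step's class, 405 steps: -57.5 kcal/mol, 30%; a transfer of two hydrogens from an amine borane to a carbonyl group, 97 steps: -15.3 kcal/mol, 38%; a cheletropic loss of carbon monoxide from a cyclic ketone to a diene, 333 steps: +28.4 kcal/mol, 58%. Eight of ten or more of the steps of this step's class keep within 2 points of its median; allow for as much on a next step of the class. The def2-SVP basis is too small for the bonds of oxidised sulfur. On the same geometries the more reliable ωB97M-V/def2-TZVP gives this step a barrier of 27.0 kcal/mol and a reaction energy of -48.2 kcal/mol. At ωB97M-V/def2-TZVP the median reaction energy for this step's class would be about -50 kcal/mol in place of -57.5 kcal/mol.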